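Question: for the step `C[C:4](=O)[CH2:8][C:9](O)=[C:7](C)C>>C[C:4](=O)[C:7](C)(C)[C:9](O)=[CH2:8]`, how high is the barrier, how long are the two changing bonds at the saddle point, and where on the path does the saddle point lie?

On seeing the structures, the forecaster thought of an acyl group that wanders from one end of a three-carbon enol unit to the other. It reasoned that the acetyl carbon would be bonded to both ends at once at the saddle point. The forecaster judged such a shift of a carbon group to be orbitally disfavoured, so that the barrier should stand above those of allowed pericyclic processes. The forecaster pictured some relief from the hydroxyl group on the middle carbon, which it thought would push electron density into the allylic unit. On the thermochemistry, the forecaster reasoned that the product would have a quaternary centre bearing the acetyl group, and that the terminal methylene enol would be less stabilised than the substituted alkene of the reactant. It therefore expected the step to cost energy and the saddle point to be displaced toward the product. In the forecaster's view the forming bond should already have shortened, while the breaking bond was expected to be stretched somewhat further than the forming one.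

Now the structures as drawn. The reactant is `C[C:4](=O)[CH2:8][C:9](O)=[C:7](C)C` and the product is `C[C:4](=O)[C:7](C)(C)[C:9](O)=[CH2:8]`. The acetyl carbon C4 is attached to the methylene carbon C8 in the reactant and to C7, the carbon with two methyl groups, in the product. C4-C7 forms and C8-C4 breaks. C9, which carries the hydroxyl group, stands between C8 and C7. C8-C9 rises to a double bond, and C9-C7 drops to a single bond. No bond to hydrogen is on the list of changes. At the transition state the reacting atoms C4, C8, C9 and C7 form a ring of four atoms.

The geometry comes next, beginning with the bond that is made. The optimised saddle point has C4-C7 measuring 2.05 Å at the transition state, against C4-C7 measuring 1.56 Å at the product end of the path. On that distance, the blind forecast of 2.15 Å for C4-C7 at the transition state was 0.10 Å too long, which counts as a hit. The bond that is given up starts as C8-C4 measuring 1.53 Å at the reactant end of the path, and the calculation finds C8-C4 measuring 2.03 Å at the transition state. The forecast of 2.25 Å for C8-C4 was 0.22 Å too long.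

The vibration that carries the molecule over the saddle point is a single imaginary frequency of 762i cm-1. Within it, C4-C7 makes up 44% of the stretching of the two forming and breaking bonds in the imaginary mode, and C8-C4 makes up 56% of the stretching of the two forming and breaking bonds in the imaginary mode.

The height of the saddle point needs a convention for the energies: the level is ωB97M-V/def2-TZVP//B3LYP-D3(BJ)/def2-SVP in the gas phase and the energies are given in electronic energy, unless something else is named; a barrier is counted from the minimum at the reactant end of the path. Two other functionals on the same geometries give a 53.8 kcal/mol barrier in electronic energy above the minimum at the reactant end of the path at B3LYP-D3(BJ)/def2-SVP in the gas phase and a 56.5 kcal/mol barrier in electronic energy above the minimum at the reactant end of the path at M06-2X/def2-TZVP//B3LYP-D3(BJ)/def2-SVP in the gas phase. The reference calculation arrives at a 57.3 kcal/mol barrier in electronic energy above the minimum at the reactant end of the path at ωB97M-V/def2-TZVP//B3LYP-D3(BJ)/def2-SVP in the gas phase. For this quantity, the blind forecast of 49.0 kcal/mol for the barrier in electronic energy above the minimum at the reactant end of the path at ωB97M-V/def2-TZVP//B3LYP-D3(BJ)/def2-SVP in the gas phase was 8.3 kcal/mol too low. The two ends of the path are linked by a reaction energy in electronic energy between the minima at the two ends of the path at ωB97M-V/def2-TZVP//B3LYP-D3(BJ)/def2-SVP in the gas phase that comes to 0.2 kcal/mol.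

What remains is the place of the saddle point on the path, and for that the bond orders are needed; by bond order is meant the Wiberg bond order in the IAO basis, by charge the IAO charge, at B3LYP-D3(BJ)/def2-SVP. The ring has C4-C7 with a bond order of 0.42 at the transition state and C8-C4 with a bond order of 0.44. The two bonds of the enol unit appear as C8-C9 with a bond order of 1.24 and C9-C7 with a bond order of 1.21. Counted as progress, C4-C7 stands at 44% of its change in bond order, and C8-C4 stands at 55% of its change in bond order. On average the two forming and breaking bonds stand at 49% of their change in bond order. The computed path adds that along the path the bonds change in one stage, with a synchronicity of 0.89 at the transition state. As to the position, the blind forecast that the transition state would be late does not hold: the saddle point is central.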